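`N#C[C:5]1=[C:7](Oc2ccccc2)[C@@H:2]2O[C@H:4]1[CH:3]=[CH:9]2>>N#C[c:5]1[c:7](Oc2ccccc2)[cH:2]o[cH:4]1.[CH:9]#[CH:3]`

`N#C[C:5]1=[C:7](c2ccccc2F)[C@H:2]2O[C@@H:4]1[CH:3]=[CH:9]2>>N#C[c:5]1[c:7](-c2ccccc2F)[cH:2]o[cH:4]1.[CH:9]#[CH:3]`

As drawn, from left to right, either reaction is a retro-Diels-Alder loss of an alkyne from a 7-oxanorbornadiene to a furan.

What stays the same in the phenoxy member and the 2-fluorophenyl member is the bicyclic core: a six-membered carbon ring spanned by one bridging oxygen, with two carbon-carbon double bonds. The bridgehead carbons are C2 and C4. Each bears one hydrogen and is bonded to the bridging oxygen. C2 is also joined to C7 and C9, and C4 to C5 and C3. One double bond links C5 and C7, the other links C3 and C9, and C5 carries the cyano group.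

Both members break the same two bonds, C2-C9 and C4-C3, and no new bond joins atoms that were apart. C3-C9 rises to a triple bond. In the ring that stays, C7-C5 drops to a single bond, while C2-C7 and C5-C4 each rise to a double bond.

The one group that changes sits on C7. The phenoxy member has a phenyl ring tied to C7 through an oxygen. The 2-fluorophenyl member has a benzene ring bonded straight to C7 through a ring carbon, with fluorine on the neighbouring ring carbon. C7 holds neither breaking bond; it stands next to C2, which loses C2-C9.

The products are acetylene, made of C3 and C9, and a furan with the cyano group on C5 and the member's own group on C7.

Which barrier is the lower is said only for gaps over 1.0 kcal/mol; the kind of energy and the level stay the same throughout: electronic energy, at B3LYP-D3(BJ)/def2-SVP; both media are asked on one set of geometries, optimised in the gas phase; for either member a barrier is the height above the reactant at its lowest located minimum.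

In the gas phase, the phenoxy member has a barrier of 40.8 kcal/mol and the 2-fluorophenyl member one of 39.1 kcal/mol: the 2-fluorophenyl member has the lower one, by 1.7 kcal/mol.

In a conductor-like polarizable continuum model of toluene the calculation gives 41.3 kcal/mol for the phenoxy member and 39.2 kcal/mol for the 2-fluorophenyl member; the gap is 2.1 kcal/mol, and the lower barrier is the 2-fluorophenyl member's.

Going from the gas phase to the conductor-like model of toluene, the barrier of the phenoxy member moves by +0.5 kcal/mol, that of the 2-fluorophenyl member by +0.1 kcal/mol; the 2-fluorophenyl member's barrier less the phenoxy member's makes a gap of -1.7 kcal/mol before the change and of -2.1 kcal/mol after, a move of 0.4 kcal/mol.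

Across 202 counted pairs of 157 reactions in this class, the median size of a barrier's move is 0.1 kcal/mol, that of a gap's move 0.1 kcal/mol; 0.2 kcal/mol or less holds for eight of ten gaps; of the 95 pairs whose gap is called in the gas phase, the order is kept in the conductor-like model of toluene by 93, turned round by none and too close to call for 2; this pair is among those counted.

Where a further pair of the class comes in, the gap in the gas phase carries over to the conductor-like model of toluene as it is, within 0.2 kcal/mol in eight cases of ten; against a gap's 0.1 kcal/mol, a barrier's own median move is 0.1 kcal/mol: no more; none of these numbers says how accurate the continuum model is.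

This pair's own move of the gap, 0.4 kcal/mol, lies beyond the 0.2 kcal/mol of eight in ten; the pair's order holds: the 2-fluorophenyl member has the lower barrier in the gas phase and in the conductor-like model of toluene.

How often such an estimate holds was counted on some computed cases of the class; for further cases it may hold less often.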